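`CO[C:6]1=[CH:3][CH:4]=[CH:1]C1.N#C[C:5](C#N)=[CH2:2]`

A methoxy group on C6 and two cyano groups on C5 are what I look at in the drawing: `CO[C:6]1=[CH:3][CH:4]=[CH:1]C1.N#C[C:5](C#N)=[CH2:2]>>CO[C@@:6]12C[C@@H:1]([CH:4]=[CH:3]1)[CH2:2][C:5]2(C#N)C#N`. The step drawn here, read from left to right, is a Diels-Alder reaction. The molecule on the left is a methoxycyclopentadiene, a five-membered carbon ring. Its double bonds are C6-C3 and C4-C1, the methoxy group is attached to C6 through oxygen, and C1 carries one hydrogen and is tied to a ring methylene, which also links to C6. The molecule on the right is an alkene of two carbons: C5 holds both cyano groups, and C2 is a methylene end. The product is one bridged bicyclic molecule. C6-C5 forms and C1-C2 forms, and these are the two new bonds. C6-C3, C4-C1 and C5-C2 each drop to a single bond, and C3-C4 rises to a double bond. The old ring methylene now stands as a one-carbon bridge between C6 and C1. On the product side, C6 carries the methoxy group and is bonded to C3, C5 and that bridge. C5 carries the two cyano groups and is bonded to C2 and C6. C1 carries one hydrogen and is bonded to C4, C2 and the bridge. C2 is a methylene between C1 and C5. The geometries come from B3LYP-D3(BJ)/def2-SVP and stay the same at both levels; electronic energies in the gas phase are used throughout; by reaction energy is meant the difference between the separate, relaxed molecules of the two sides. This step's reaction energy reads -25.2 kcal/mol at M06-2X/def2-TZVP and -28.6 kcal/mol at ωB97M-V/def2-TZVP, a shift of -3.4 kcal/mol. For this class (4,069 counted steps), the median shift is -2.7 kcal/mol and eight of ten fall between -4.1 kcal/mol and -1.8 kcal/mol; this step is among those counted and lies inside that span. With a further step of this class in hand, the estimate of the reaction energy at ωB97M-V/def2-TZVP is the value at M06-2X/def2-TZVP less 2.7 kcal/mol; 1.4 kcal/mol is the margin, that span's farthest reach from its median; that margin is on the change of level alone. On this step: -25.2 kcal/mol less 2.7 kcal/mol gives -27.9 kcal/mol; the value computed at ωB97M-V/def2-TZVP is -28.6 kcal/mol, 0.7 kcal/mol away, inside the margin.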